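`Fc1ccc([C:9]#[N+:3][O-:5])cc1.C[C:6](Cl)=[CH2:8]`

Two bonds have to be made in this step, C9-C8 and O5-C6, and no bond drawn in the reactants is cut outright. The partners are `Fc1ccc([C:9]#[N+:3][O-:5])cc1`, in which C9 is triply bonded to N3 and N3 carries the formally negative O5, and `C[C:6](Cl)=[CH2:8]`, in which C6 bears a methyl group and a chlorine atom while C8 is the methylene end. In the product `C[C@:6]1(Cl)[O:5][N:3]=[C:9](c2ccc(F)cc2)[CH2:8]1`, C9-N3 drops to a double bond and C8-C6 drops to a single bond. O5 is joined to the chlorine-bearing carbon C6, and C9 to the methylene carbon C8. At the saddle point the reacting atoms form a ring of five atoms, C9, N3, O5, C6 and C8.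

The saddle point and the minima on both sides were optimised at B3LYP-D3(BJ)/def2-SVP in the gas phase. The other levels discussed are single points on those structures. What is open, then, is a matter of numbers. How high is the barrier at the level of the geometries? What do the other two levels give for it, and for the reaction energy?

A convention comes before any energy: barriers are counted from the separated molecules; unless something else is named they are given in electronic energy, in the gas phase, at B3LYP-D3(BJ)/def2-SVP. For the cycloaddition the calculation finds a barrier in electronic energy above the separated molecules at B3LYP-D3(BJ)/def2-SVP in the gas phase that comes to 10.0 kcal/mol. Ring formation is accompanied by a reaction energy in electronic energy between the separate, relaxed molecules of the two sides at B3LYP-D3(BJ)/def2-SVP in the gas phase that comes to -47.2 kcal/mol.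

The single point that is nearest in name yields a barrier in electronic energy above the separated molecules at B3LYP-D3(BJ)/6-31G(d)//B3LYP-D3(BJ)/def2-SVP in the gas phase that comes to 8.7 kcal/mol. Set against the starting level, in electronic energy in the gas phase, the change from B3LYP-D3(BJ)/def2-SVP to B3LYP-D3(BJ)/6-31G(d)//B3LYP-D3(BJ)/def2-SVP lowers the barrier, counted from the separated molecules, by 1.2 kcal/mol. The corresponding energy of the whole step is a reaction energy in electronic energy between the separate, relaxed molecules of the two sides at B3LYP-D3(BJ)/6-31G(d)//B3LYP-D3(BJ)/def2-SVP in the gas phase that comes to -50.9 kcal/mol.

The third level has another name in both of its parts. Its single points return a barrier in electronic energy above the separated molecules at ωB97X-D/def2-TZVP//B3LYP-D3(BJ)/def2-SVP in the gas phase that comes to 17.1 kcal/mol, and for the step as a whole a reaction energy in electronic energy between the separate, relaxed molecules of the two sides at ωB97X-D/def2-TZVP//B3LYP-D3(BJ)/def2-SVP in the gas phase that comes to -48.4 kcal/mol. What is shown concerns these three levels and this saddle point alone. As for the size of the difference, in electronic energy in the gas phase, the change from B3LYP-D3(BJ)/def2-SVP to ωB97X-D/def2-TZVP//B3LYP-D3(BJ)/def2-SVP raises the barrier, counted from the separated molecules, by 7.1 kcal/mol.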